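Let us read the drawing before anything else. You have `[CH3:7][C:9](=[O:8])C[CH:4]=[O:5]`, an open chain with two carbonyl groups. C9 is the ketone carbon: it carries O8, the methyl carbon C7, and a methylene link that leads on to C4. C4 is the aldehyde carbon, and O5 is its oxygen. H7 is one of the hydrogens on C7. The product is `[CH2:7]=[C:9]1C[C@H:4]([OH:5])[O:8]1`, a ring of four atoms with a hydroxyl group on C4 and a methylene group outside the ring on C9.

Which bonds must change? C7-H7 breaks and O5-H7 forms, so the hydrogen moves from carbon to oxygen. O8-C4 forms, and that closes the ring. C7-C9 rises to a double bond, C9-O8 drops to a single bond, and C4-O5 drops to a single bond. The reacting atoms make up a ring of six atoms at the transition state.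

What would you guess from the drawing alone? A forecaster who saw only the structures tried. The forecaster reasoned that the methyl hydrogen has only the neighbouring ketone to help it, and it reasoned that moving it to a carbonyl oxygen with neither acid nor base should be costly. It expected the closure of a four-membered ring in the same step to add to the barrier. The forecaster thought that the product should sit above the reactant, so it expected a late transition state. On the sequence, it expected C7-H7 to stretch ahead of the making of O5-H7, with the ring closure coming last. The forecaster pictured a hydrogen transfer followed by a ring closure, so it expected a path in two stages through one saddle point.

Now walk along the path. Two conventions before we start: unless something else is named, an energy here is an electronic energy at B3LYP-D3(BJ)/def2-SVP in the gas phase, and a barrier is counted from the minimum at the reactant end of the path, and bond orders are Wiberg bond orders in the IAO basis.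

Where do the atoms stand at the start of the stretch? Look at H7 and at the gap between O8 and C4: at 1% of the stretch of the path in which the bonds change the electronic energy at B3LYP-D3(BJ)/def2-SVP in the gas phase is 22.7 kcal/mol above the minimum at the reactant end of the path, with O5-H7 at 1.89 Å (bond order 0.05), O8-C4 at 2.40 Å (0.04), C7-H7 at 1.11 Å (0.84).

Next, keep your eye on the hydrogen and ask which atom holds it a little beyond the top of the profile. The calculation gives this answer: at 49% of that stretch the energy is 61.2 kcal/mol, with O5-H7 at 1.02 Å (bond order 0.71), O8-C4 at 2.10 Å (0.39), C7-H7 at 2.04 Å (0.10).

How high is the top? For the climb the calculation gives a barrier of 62.0 kcal/mol in electronic energy above the minimum at the reactant end of the path at B3LYP-D3(BJ)/def2-SVP in the gas phase. A second functional on the same geometry gives a barrier of 62.1 kcal/mol in electronic energy above the minimum at the reactant end of the path at ωB97M-V/def2-TZVP//B3LYP-D3(BJ)/def2-SVP in the gas phase. On the height, the blind forecast of 47.0 kcal/mol for the barrier in electronic energy above the minimum at the reactant end of the path at B3LYP-D3(BJ)/def2-SVP in the gas phase came out 15.0 kcal/mol too low.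

Where on the path does the top lie? According to the calculation, the transition state comes at 38% of the stretch of the path in which the bonds change. On its character, the blind forecast that the transition state would be late holds: judged by how far the bond changes have come, the transition state is late.

Now the sequence. For the ring closure against the hydrogen's arrival, the calculation finds that along the path O5-H7 changes before O8-C4. For the two bonds to the hydrogen, the blind forecast that C7-H7 would change before O5-H7 along the path does not hold: along the path C7-H7 and O5-H7 change together.

And the overall shape of the path? Here the forecast that the path would run in two stages does not hold: the path runs in one stage.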